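Start with what stands at the reacting atoms in `F[C:5]([CH:3]=[CH2:7])=[CH2:9].C/[N:4]=[CH:2]/c1ccncc1>>C[N:4]1[CH2:7][CH:3]=[C:5](F)[CH2:9][C@@H:2]1c1ccncc1`. Fluorine sits on C5, which is bonded to both C3 and C9. C9 is a methylene end, and C7 is the methylene end of the other arm. In the second molecule, C2 bears a pyridine ring and N4 bears a methyl group.

What has to change? C9-C2 forms and C7-N4 forms, closing a ring of six atoms. C2-N4 drops to a single bond, C9-C5 and C3-C7 drop to single bonds, and C5-C3 rises to a double bond. The path in question is the exo one. As drawn, from left to right, this step is a hetero-Diels-Alder reaction of a diene with a heterodienophile.

How hard should this be, judged from the structures alone? The forecaster reasoned that a carbon-nitrogen double bond with a methyl group on nitrogen should be a poor partner for the diene. It thought that the nitrogen lone pair and the lack of an activator would keep the frontier orbitals wide apart. It reasoned that the pyridine ring should help a little by pulling density from C2. The forecaster judged that the fluorine would assist only slightly. The forecaster inferred a figure for the barrier from these points. The forecaster reasoned that two pi bonds becoming two sigma bonds should make the step downhill. It thought that the lost conjugation with the pyridine ring should count against that gain. It also argued that a carbon-nitrogen single bond in place of the double bond would be less favourable than in an all-carbon case.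

Which number should test this? What follows is electronic energy at ωB97M-V/def2-TZVP on geometries from B3LYP-D3(BJ)/def2-SVP in the gas phase, with each barrier counted from the separated molecules, wherever nothing else is named. The calculation gives a 21.7 kcal/mol barrier at ωB97M-V/def2-TZVP//B3LYP-D3(BJ)/def2-SVP in the gas phase, in electronic energy, above the separated molecules. The blind forecast of 29.0 kcal/mol for the barrier in electronic energy above the separated molecules at ωB97M-V/def2-TZVP//B3LYP-D3(BJ)/def2-SVP in the gas phase came out 7.3 kcal/mol too high.

What does that bare figure leave out? Zero-point energy is the vibrational energy that a molecule keeps even at absolute zero. With that term the barrier stands as a 23.4 kcal/mol barrier at ωB97M-V/def2-TZVP//B3LYP-D3(BJ)/def2-SVP in the gas phase, in electronic energy with zero-point energy, above the separated molecules. The enthalpy comes next, as a 22.7 kcal/mol barrier at ωB97M-V/def2-TZVP//B3LYP-D3(BJ)/def2-SVP in the gas phase, in enthalpy, above the separated molecules. Free energy is the next thing to ask for, and the answer is a 36.8 kcal/mol barrier at ωB97M-V/def2-TZVP//B3LYP-D3(BJ)/def2-SVP in the gas phase, in free energy (harmonic, 1 atm), above the separated molecules. The treatment of the low modes is a separate choice, and it brings a 37.4 kcal/mol barrier at ωB97M-V/def2-TZVP//B3LYP-D3(BJ)/def2-SVP in the gas phase, in free energy (low modes after Grimme, 1 atm), above the separated molecules. The standard state remains open. One answer is a 34.9 kcal/mol barrier at ωB97M-V/def2-TZVP//B3LYP-D3(BJ)/def2-SVP in the gas phase, in free energy (harmonic, 1 M), above the separated molecules. With the low modes after Grimme there stands a 35.5 kcal/mol barrier at ωB97M-V/def2-TZVP//B3LYP-D3(BJ)/def2-SVP in the gas phase, in free energy (low modes after Grimme, 1 M), above the separated molecules.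

From where should the count begin? The two partners can settle into a complex before they react, and that minimum is a second zero. From it the calculation has a 24.5 kcal/mol barrier at ωB97M-V/def2-TZVP//B3LYP-D3(BJ)/def2-SVP in the gas phase, in electronic energy, above the complex of the two partners. Its free-energy counterpart is a 27.8 kcal/mol barrier at ωB97M-V/def2-TZVP//B3LYP-D3(BJ)/def2-SVP in the gas phase, in free energy (low modes after Grimme, 1 M), above the complex of the two partners.

Where does the step lead? The two sides show a reaction energy of -31.6 kcal/mol at ωB97M-V/def2-TZVP//B3LYP-D3(BJ)/def2-SVP in the gas phase, in electronic energy, between the separate, relaxed molecules of the two sides. The blind forecast of -27.0 kcal/mol for the reaction energy in electronic energy between the separate, relaxed molecules of the two sides at ωB97M-V/def2-TZVP//B3LYP-D3(BJ)/def2-SVP in the gas phase came out 4.6 kcal/mol too high. The path has a reaction energy of -28.1 kcal/mol at ωB97M-V/def2-TZVP//B3LYP-D3(BJ)/def2-SVP in the gas phase, in electronic energy, between the minima at the two ends of the path. The geometry level has a reaction energy of -25.6 kcal/mol at B3LYP-D3(BJ)/def2-SVP in the gas phase, in electronic energy, between the minima at the two ends of the path.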